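How high is the barrier when this ylide meets this alkyne, and what does its transition state look like?

Let us begin with what the forecaster could see, and what it could not. It had the two structures, the bonds that change, the level, the medium and the question. It had no number from the calculation: no length, no energy, no charge. We can start from the same place. The reaction as drawn is `[CH:6]#[N+:8][CH2-:9].C[C:5]#[C:4]c1ccoc1>>C[C:5]1=[C:4](c2ccoc2)[CH2:9][N:8]=[CH:6]1`. The step drawn here, read from left to right, is a 1,3-dipolar cycloaddition of a nitrile ylide to an alkyne. Partner A is `[CH:6]#[N+:8][CH2-:9]`, which bears C6, N8 and C9, and partner B is `C[C:5]#[C:4]c1ccoc1`, which bears C4 and C5.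

Read partner A along its chain: C6 is triply bonded to N8, and N8 is singly bonded to C9. N8 bears a formal positive charge and C9 a formal negative one. In partner B, C5 carries the methyl group, C4 carries the furan ring, and C5-C4 is a triple bond. Two bonds form: C6-C5 and C9-C4. The product has a new five-membered ring holding one nitrogen, and in that ring C5-C4 and C6-N8 are drawn as double bonds.

From there the forecaster reasoned about the frontier orbitals. It thought that the ylide's orbitals would sit high and that electrons would flow from the dipole into the alkyne. The forecaster expected the carbanion-like C9 to lead, with C9-C4 the shorter forming bond and C6-C5 the longer one. It reasoned that the step would release a great deal of energy, so the transition state should be early. For the barrier the forecaster pictured an electronic part plus the free-energy cost of bringing two molecules together.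

Now to the calculation, and to the path itself. The path runs in one stage, and its saddle point has a single imaginary frequency of 410i cm-1. Take C6-C5 there, where the optimised structure has a C6-C5 distance of 2.37 Å at the transition state. The forecast of 2.55 Å for C6-C5 came out 0.18 Å too long. The other forming bond shows a C9-C4 distance of 2.49 Å. The forecast of 2.25 Å for C9-C4 came out 0.24 Å too short. Set side by side, C9-C4 at the transition state, 2.49 Å, is longer than C6-C5, 2.37 Å. For scale, the ring at the end of the path has a C6-C5 distance of 1.47 Å at the product end of the path and a C9-C4 distance of 1.51 Å.

How much bonding is present at the saddle point? By bond order is meant the Wiberg bond order in the IAO basis, by charge the IAO charge, at B3LYP-D3(BJ)/def2-SVP. The two new contacts have a C6-C5 bond order of 0.24 at the transition state and a C9-C4 bond order of 0.20. Within the partners, the same structure has a C5-C4 bond order of 2.50 and an N8-C9 bond order of 1.49. Expressed as progress, C6-C5 stands at 21% of its change in bond order, and C9-C4 stands at 19% of its change in bond order. The two forming bonds have made 20% of their change in bond order on average, with a synchronicity of 0.95 at the transition state. At the transition state, C6-C5 and C9-C4 are about equally far along. The blind forecast that the transition state would be early holds: this is an early transition state.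

That leaves the climb. What follows is free energy (harmonic, 1 M) at ωB97X-D/def2-TZVP on geometries from B3LYP-D3(BJ)/def2-SVP in the gas phase wherever nothing else is named, with each barrier counted from the separated molecules. Begin with what it costs to bend the partners into their saddle-point shapes: the 11.1 kcal/mol of electronic energy to distort partner A, the 9.2 kcal/mol of electronic energy to distort partner B and the electronic interaction energy of -10.9 kcal/mol between them add up to the barrier of 9.4 kcal/mol in electronic energy above the separated molecules at B3LYP-D3(BJ)/def2-SVP in the gas phase. Of the two partners, the electronic distortion energy of partner A at B3LYP-D3(BJ)/def2-SVP in the gas phase, 11.1 kcal/mol, is larger than that of partner B, 9.2 kcal/mol. Across the whole step, the calculation arrives at a reaction energy in free energy (harmonic, 1 M) between the separate, relaxed molecules of the two sides at ωB97X-D/def2-TZVP//B3LYP-D3(BJ)/def2-SVP in the gas phase that comes to -75.3 kcal/mol. Last comes the free-energy barrier itself, level by level: on the geometries optimised at B3LYP-D3(BJ)/def2-SVP, the saddle point's and those of the minima on both sides, the barrier in free energy (harmonic, 1 M) above the separated molecules in the gas phase comes to 21.1 kcal/mol at B3LYP-D3(BJ)/def2-SVP, 19.5 kcal/mol at B3LYP-D3(BJ)/6-31G(d), 21.1 kcal/mol at PBE0-D3(BJ)/def2-TZVP, 23.6 kcal/mol at ωB97X-D/6-311+G(d,p) and 25.0 kcal/mol at ωB97X-D/def2-TZVP. The blind forecast of 17.0 kcal/mol for the barrier in free energy (harmonic, 1 M) above the separated molecules at ωB97X-D/def2-TZVP//B3LYP-D3(BJ)/def2-SVP in the gas phase came out 8.0 kcal/mol too low.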